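`C/[N+:1]([O-:8])=[CH:5]/c1ccc(Cl)cc1.FC(F)(F)[C:3]#[CH:7]`

Let us put the bonds on the board, named by their labels. C5-C7 forms and O8-C3 forms. Those are the two links that must be made, and as drawn no bond is broken outright. The partners are `C/[N+:1]([O-:8])=[CH:5]/c1ccc(Cl)cc1` and `FC(F)(F)[C:3]#[CH:7]`, and the ring they close is `C[N:1]1[O:8][C:3](C(F)(F)F)=[CH:7][C@@H:5]1c1ccc(Cl)cc1`.

We read the drawing slowly. In the one partner N1 carries a formal positive charge, a methyl group and the negatively charged O8, and it is doubly bonded to C5, the carbon that bears the chlorophenyl ring and one hydrogen. In the other partner C3 holds the trifluoromethyl group and is triply bonded to C7, the carbon with the hydrogen. In the product C5-N1 drops to a single bond. The alkyne link C7-C3 remains only as a double bond inside the new ring. N1 and O8 stay joined, and both formal charges are gone. The product ring has five members: N1, O8, C3, C7 and C5. At the transition state the reacting atoms likewise form a ring of five atoms.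

What do we want to know? Where on the path does the transition state lie? How long are the two new contacts there, and how much bond is in each? How high is the climb? And do the changes come in one sweep or in separate episodes?

We need two conventions. For the bonding measure, the bond orders are of Wiberg's kind, in the IAO basis. For the energies, energies are given in electronic energy at B3LYP-D3(BJ)/def2-SVP in the gas phase, unless something else is named, and a barrier is counted from the complex of the two partners.

Now we walk from the reactant end and watch the two gaps, carbon to carbon and oxygen to carbon. In the calculation, at 4% of the stretch of the path in which the bonds change the electronic energy at B3LYP-D3(BJ)/def2-SVP in the gas phase is 5.9 kcal/mol above the complex of the two partners, with C5-C7 at 2.68 Å (bond order 0.06), O8-C3 at 2.42 Å (0.08).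

Next we ask where the top is. Along this computed path, the transition state lies at 44% of the stretch of the path in which the bonds change. Measured on the bonds themselves, judged by how far the bond changes have come, the transition state is early. The height of that top comes out as a 14.2 kcal/mol barrier in electronic energy above the complex of the two partners at B3LYP-D3(BJ)/def2-SVP in the gas phase. On the same geometries the second method gives a 15.7 kcal/mol barrier in electronic energy above the complex of the two partners at ωB97M-V/def2-TZVP//B3LYP-D3(BJ)/def2-SVP in the gas phase.

We step just past the crest and look at the same two distances again, with their bond orders beside them. There, at 51% of the stretch of the path in which the bonds change the electronic energy at B3LYP-D3(BJ)/def2-SVP in the gas phase is 13.5 kcal/mol above the complex of the two partners, with C5-C7 at 2.13 Å (bond order 0.43), O8-C3 at 1.95 Å (0.43).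

That leaves the question of sweep or episodes. For the carbon-carbon contact, C5-C7 reaches half of its change at 55% of the stretch of the path in which the bonds change. For the oxygen-carbon contact, O8-C3 reaches half of its change at 58% of that stretch. As for the overall course, along the path the bonds change in one stage.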